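The reactant `N#CC[C:2]1=[CH:7][C@H:5]2CC[C@@H:8]1[C:6]2=[O:4]` is a bicyclic ketone. Its carbonyl carbon C6 forms a one-atom bridge between C5 and C8 and carries the oxygen O4. On one side of that bridge runs a chain of two methylene groups from C5 to C8. On the other side runs the double bond C7-C2, with C7 joined to C5 and C2 joined to C8. C2 also bears a cyanomethyl group, so the nitrile sits one methylene away from the reacting atoms.

What has to happen to reach `N#CC[C:2]1=[CH:8]CC[CH:5]=[CH:7]1` and `[C-:6]#[O+:4]`? The bridge leaves as carbon monoxide: C5-C6 breaks, C8-C6 breaks, and C6-O4 rises to a triple bond. In the ring that remains, C5-C7 rises to a double bond, C2-C8 rises to a double bond, and C7-C2 drops to a single bond. The organic product is a six-membered ring with two double bonds next to each other, and the cyanomethyl group still stands on C2.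

How high is the saddle point of this step? A convention for the energies comes before any number: what follows is electronic energy at B3LYP-D3(BJ)/def2-SVP in the gas phase wherever nothing else is named, with each barrier counted from the reactant at its lowest located minimum. For the loss of the bridge the optimisation yields a 34.2 kcal/mol barrier in electronic energy above the reactant at its lowest located minimum at B3LYP-D3(BJ)/def2-SVP in the gas phase. Across the step the same level has a reaction energy of 9.8 kcal/mol in electronic energy between the separate, relaxed molecules of the two sides at B3LYP-D3(BJ)/def2-SVP in the gas phase.

What do the other levels say on these same optimised structures? Keeping the name of the method and changing the basis set, the single points return a 31.3 kcal/mol barrier in electronic energy above the reactant at its lowest located minimum at B3LYP-D3(BJ)/def2-TZVP//B3LYP-D3(BJ)/def2-SVP in the gas phase. As for the shift, set against B3LYP-D3(BJ)/def2-SVP, B3LYP-D3(BJ)/def2-TZVP//B3LYP-D3(BJ)/def2-SVP lowers the barrier, counted from the reactant at its lowest located minimum, by 2.9 kcal/mol, both in electronic energy in the gas phase. The two sides of the step are then separated by a reaction energy of 3.9 kcal/mol in electronic energy between the separate, relaxed molecules of the two sides at B3LYP-D3(BJ)/def2-TZVP//B3LYP-D3(BJ)/def2-SVP in the gas phase.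

And with the other method, in its two basis sets? One of them leads to a 36.1 kcal/mol barrier in electronic energy above the reactant at its lowest located minimum at M06-2X/6-31G(d)//B3LYP-D3(BJ)/def2-SVP in the gas phase, and set against B3LYP-D3(BJ)/def2-SVP, M06-2X/6-31G(d)//B3LYP-D3(BJ)/def2-SVP raises the barrier, counted from the reactant at its lowest located minimum, by 1.9 kcal/mol, both in electronic energy in the gas phase. Alongside it stands a reaction energy of 9.3 kcal/mol in electronic energy between the separate, relaxed molecules of the two sides at M06-2X/6-31G(d)//B3LYP-D3(BJ)/def2-SVP in the gas phase.

The remaining level has a 35.3 kcal/mol barrier in electronic energy above the reactant at its lowest located minimum at M06-2X/def2-TZVP//B3LYP-D3(BJ)/def2-SVP in the gas phase. Here set against B3LYP-D3(BJ)/def2-SVP, M06-2X/def2-TZVP//B3LYP-D3(BJ)/def2-SVP raises the barrier, counted from the reactant at its lowest located minimum, by 1.1 kcal/mol, both in electronic energy in the gas phase. For reactant and products it comes with a reaction energy of 4.6 kcal/mol in electronic energy between the separate, relaxed molecules of the two sides at M06-2X/def2-TZVP//B3LYP-D3(BJ)/def2-SVP in the gas phase.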